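The question is how high the barrier stands for adding one nitrone to four related alkynes, and which other quantities change from member to member.

Start with the drawn reaction of the cyanomethyl member, `CC[N+:9](=[CH2:8])[O-:6].C[C:3]#[C:1]CC#N>>CC[N:9]1[CH2:8][C:3](C)=[C:1](CC#N)[O:6]1`. In the nitrone `[CH2:8]=[N+:9]([O-:6])CC`, C8 is a methylene end joined by a double bond to N9. N9 bears an ethyl group and a formal positive charge, and O6 sits on N9 with a formal negative charge. In the alkyne `C[C:3]#[C:1]CC#N`, C3 carries a methyl group and C1 carries the group that varies. All four members share this nitrone and this methyl group on C3.

In each member two bonds form in the same step: C8-C3 and O6-C1. The reacting atoms make up a ring of five atoms at the transition state. The product is a five-membered ring that holds N9, C8, C3, C1 and O6. C3-C1 is drawn triple in the alkyne and double in the product, and C8-N9 drops to a single bond.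

The varied group sits on the alkyne carbon that receives O6, and the members fall into two pairs by the atom that joins this group to C1. The alkyne `C[C:3]#[C:1]c1ccco1` has a 2-furyl group on C1, and `C[C:3]#[C:1]c1ncco1` has an oxazol-2-yl group. In both, a five-membered ring is joined directly to C1. In the 2-furyl ring the attached carbon stands next to the ring oxygen, while in the oxazol-2-yl ring it stands between the ring oxygen and the ring nitrogen. The other pair has a saturated carbon on C1. In the cyanomethyl member that carbon holds a cyano group, and in `CC#CC(F)F`, the difluoromethyl member, it holds two fluorines and a hydrogen.

From the structures alone, the forecaster reasoned that the barrier would depend on how well the group on C1 polarises the triple bond and stabilises what develops on C1 and C3. The forecaster judged that this nitrone would be a fairly electron-rich dipole. It reasoned that an electron-poor alkyne or one able to delocalise through conjugation should react more easily. The forecaster expected the oxazol-2-yl group to give the lowest barrier because it would both withdraw electrons and conjugate with the triple bond. The 2-furyl group should come second because it was expected to help through delocalisation and to polarise the triple bond less. The forecaster thought that the two saturated groups would act only inductively. It reasoned that two fluorines would pull harder than one cyano group a carbon away. The difluoromethyl member should then stand third, and the cyanomethyl member should have the highest barrier.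

One convention covers the energies of all four reactions: unless the sentence names something else, read every energy as electronic energy at ωB97M-V/def2-TZVP on geometries from B3LYP-D3(BJ)/def2-SVP in the gas phase and every barrier as measured from the complex of the two partners. For the four barriers, the blind forecast that the barriers would rise in the order the oxazol-2-yl member, the 2-furyl member, the difluoromethyl member and the cyanomethyl member does not hold: in rising order of the barrier in electronic energy above the complex of the two partners at ωB97M-V/def2-TZVP//B3LYP-D3(BJ)/def2-SVP in the gas phase: the difluoromethyl member, 18.0 kcal/mol; the 2-furyl member, 19.1 kcal/mol, and the oxazol-2-yl member, 19.1 kcal/mol, and the cyanomethyl member, 19.6 kcal/mol, about the same. Across the series the calculation spans a range of 1.6 kcal/mol between the lowest and the highest value of the barrier in electronic energy above the complex of the two partners at ωB97M-V/def2-TZVP//B3LYP-D3(BJ)/def2-SVP in the gas phase in the series. The same four transition states cover a range of 1.9 kcal/mol between the lowest and the highest value of the barrier in electronic energy above the complex of the two partners at B3LYP-D3(BJ)/def2-SVP in the gas phase in the series.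

Which other quantity changes from member to member? Take the reaction energy. Closing the ring to `CCN1CC(C)=C(CC#N)O1` comes with a reaction energy of -43.7 kcal/mol in electronic energy between the minima at the two ends of the path at ωB97M-V/def2-TZVP//B3LYP-D3(BJ)/def2-SVP in the gas phase for the cyanomethyl member. Formation of `CCN1CC(C)=C(c2ccco2)O1` has a reaction energy of -43.7 kcal/mol in electronic energy between the minima at the two ends of the path at ωB97M-V/def2-TZVP//B3LYP-D3(BJ)/def2-SVP in the gas phase for the 2-furyl member. The product `CCN1CC(C)=C(c2ncco2)O1` stands at a reaction energy of -44.4 kcal/mol in electronic energy between the minima at the two ends of the path at ωB97M-V/def2-TZVP//B3LYP-D3(BJ)/def2-SVP in the gas phase for the oxazol-2-yl member. For `CCN1CC(C)=C(C(F)F)O1` the calculation has a reaction energy of -43.2 kcal/mol in electronic energy between the minima at the two ends of the path at ωB97M-V/def2-TZVP//B3LYP-D3(BJ)/def2-SVP in the gas phase for the difluoromethyl member.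

Charges and bond orders now enter, and the charges are IAO charges and the bond orders are of Wiberg's kind, in the IAO basis, at B3LYP-D3(BJ)/def2-SVP. How far has each new bond come? The transition state is early in all four members. At the oxygen end of the new ring, in rising order of the share of its change in bond order that O6-C1 has made at the transition state: the 2-furyl member, 23%, and the oxazol-2-yl member, 23%, about the same; the difluoromethyl member, 29%, and the cyanomethyl member, 30%, about the same. At the carbon end, C8-C3 stands at 35% of its change in bond order at the transition state of the cyanomethyl member, and C8-C3 stands at 35% of its change in bond order at the transition state of the difluoromethyl member. In the two members with a ring on C1, C8-C3 stands at 39% of its change in bond order at the transition state of the 2-furyl member, and C8-C3 stands at 41% of its change in bond order at the transition state of the oxazol-2-yl member. Each of these two members also has its own relation between the new bonds: at the transition state of the 2-furyl member, C8-C3 is further along than O6-C1, and at the transition state of the oxazol-2-yl member, O6-C1 is less advanced than C8-C3.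

The last quantity is the charge on the reacting atoms. On C1, the atom that carries the varied group, in rising order of the charge on C1 at the transition state: the difluoromethyl member, -0.05 e, and the 2-furyl member, -0.04 e, and the oxazol-2-yl member, -0.04 e, about the same; the cyanomethyl member, 0.00 e. At the methyl-bearing alkyne carbon the calculation places C3 with a charge of -0.08 e at the transition state of the cyanomethyl member and C3 with a charge of -0.05 e at the transition state of the 2-furyl member. The remaining two members have C3 with a charge of -0.03 e at the transition state of the oxazol-2-yl member and C3 with a charge of -0.05 e at the transition state of the difluoromethyl member. The nitrone oxygen appears as O6 with a charge of -0.44 e at the transition state of the cyanomethyl member and O6 with a charge of -0.44 e at the transition state of the 2-furyl member. In the remaining pair it appears as O6 with a charge of -0.42 e at the transition state of the oxazol-2-yl member and O6 with a charge of -0.43 e at the transition state of the difluoromethyl member.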